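Notes to self on this step: `COc1ccc([C:8](=[O:9])[N:4](C)[SiH3:6])cc1>>COc1ccc(/[C:8]([O:9][SiH3:6])=[N:4]\C)cc1`.

The forecaster thought of the path of the silicon before anything else: N4 and O9 both sit on C8, so the silyl group would have to cross between them, with silicon bonded to both atoms at once.

As drawn, from left to right, this step is a 1,3-shift of a silyl group from nitrogen to oxygen.

Reading the drawing slowly, for later. On the left, N4 carries three things: the methyl group, the silyl group with its silicon Si6, and C8. C8 is doubly bonded to O9 and also carries the aryl ring with its para methoxy group. On the right, the silyl group sits on O9, and C8 is doubly bonded to N4. So Si6-O9 forms and Si6-N4 breaks, while N4-C8 rises to a double bond and C8-O9 drops to a single bond.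

Back to the forecast. The forecaster reasoned that silicon would tolerate the crossing well, since it should readily expand its coordination to five. It mistakenly pictured the incoming oxygen and the departing nitrogen in the axial positions of a trigonal bipyramid, though their bonds to C8 hold them too close together for both to be axial. The forecaster expected the carbon-nitrogen bond to shorten as the carbon-oxygen bond lengthened, concertedly with the silicon transfer. The forecaster argued that the para methoxy group should make O9 somewhat more nucleophilic and should lower the barrier slightly. The forecaster judged that the barrier would be that of a concerted shift through hypervalent silicon. The forecaster assumed, probably wrongly, that the silicon-nitrogen and silicon-oxygen bond strengths were comparable; silicon-oxygen bonds are as a rule markedly stronger. It also assumed that the amide and imidate forms were close in energy. The forecaster concluded from these two points that silicon should sit roughly midway between the two heteroatoms, at a central transition state. The silicon-oxygen distance there was expected to be slightly the shorter of the two.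

Now the calculation. The saddle point has a single imaginary frequency of 260i cm-1. The path has a single stage.

Energies next. Energies are given in electronic energy at ωB97X-D/def2-TZVP//B3LYP-D3(BJ)/def2-SVP in the gas phase, unless something else is named, and a barrier is counted from the minimum at the reactant end of the path. For the climb, the calculation gives a barrier in electronic energy above the minimum at the reactant end of the path at ωB97X-D/def2-TZVP//B3LYP-D3(BJ)/def2-SVP in the gas phase that comes to 10.0 kcal/mol. The blind forecast of 28.0 kcal/mol for the barrier in electronic energy above the minimum at the reactant end of the path at ωB97X-D/def2-TZVP//B3LYP-D3(BJ)/def2-SVP in the gas phase was 18.0 kcal/mol too high. The other energy to note is a reaction energy of 4.3 kcal/mol in electronic energy between the minima at the two ends of the path at ωB97X-D/def2-TZVP//B3LYP-D3(BJ)/def2-SVP in the gas phase.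

On to the geometry, starting with the bond that breaks. The optimised structures have Si6-N4 measuring 1.80 Å at the reactant end of the path and Si6-N4 measuring 2.01 Å at the transition state. The forecast of 2.05 Å for Si6-N4 was 0.04 Å too long, which counts as a hit. The bond that forms comes with Si6-O9 measuring 1.72 Å at the product end of the path and Si6-O9 measuring 1.91 Å at the transition state. The forecast of 1.95 Å for Si6-O9 was 0.04 Å too long, which counts as a hit.

What about the electrons? Bond orders are Wiberg bond orders in the IAO basis and charges are IAO charges, at B3LYP-D3(BJ)/def2-SVP. The two bonds on silicon show a bond order of 0.47 for Si6-O9 at the transition state and a bond order of 0.47 for Si6-N4. Inside the amide unit, the saddle point has a bond order of 1.50 for N4-C8 and a bond order of 1.25 for C8-O9. Silicon carries a charge of 0.75 e on Si6 at the reactant end of the path, then a charge of 0.79 e on Si6 at the transition state. Nitrogen has a charge of -0.43 e on N4 at the reactant end of the path, then a charge of -0.35 e on N4 at the transition state. Oxygen has a charge of -0.49 e on O9 at the reactant end of the path, then a charge of -0.55 e on O9 at the transition state.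

How far along is the saddle point? Si6-O9 stands at 60% of its change in bond order, and Si6-N4 stands at 46% of its change in bond order. The two forming and breaking bonds have made 53% of their change in bond order on average. The blind forecast that the transition state would be central holds: this is a central transition state.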